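Look at the groups around the reacting atoms in `C[Si](C)(C)C[C:9]1=[C:8](C(F)(F)F)[CH2:1][N:7]=[N:5][CH2:3]1>>C[Si](C)(C)C[C:9]([C:8](C(F)(F)F)=[CH2:1])=[CH2:3].[N:7]#[N:5]`. As drawn, from left to right, this step is a retro-Diels-Alder loss of dinitrogen from a 3,6-dihydropyridazine to a diene. What sits where? C8 carries a trifluoromethyl group, and C9 carries a trimethylsilylmethyl group, with a methylene link between C9 and the silicon. C8 and C9 share the carbon-carbon double bond of the ring. C1 and C3 are methylene carbons with two hydrogens each: C1 is bonded to C8 and N7, and C3 is bonded to C9 and N5. What about the nitrogens? N5 and N7 are joined by a double bond, each is bonded to one carbon, and neither carries a hydrogen. How large is the ring of the reactant, `C[Si](C)(C)C[C:9]1=[C:8](C(F)(F)F)[CH2:1][N:7]=[N:5][CH2:3]1`? Count C1, C8, C9, C3, N5 and N7, and you reach six atoms. Now, which bonds must break? C1-N7 breaks, and C3-N5 breaks. What happens to the bonds between the remaining ring atoms? C1-C8 rises to a double bond, and C9-C3 rises to a double bond. C8-C9 drops to a single bond, and N5-N7 rises to a triple bond. What do you have at the end? You have two molecules, the diene `[CH2:3]=[C:9](C[Si](C)(C)C)[C:8](=[CH2:1])C(F)(F)F` and dinitrogen, `N#N`. In the diene, the four carbons run as a chain from C1 through C8 and C9 to C3, with C1 and C3 as its methylene ends. The zero of every barrier is the reactant at its lowest located minimum; every barrier here is an electronic energy at B3LYP-D3(BJ)/def2-SVP; a solvent model enters by single points alone, on the geometries optimised in the gas phase. This step has a barrier of 13.3 kcal/mol in the gas phase and one of 14.4 kcal/mol in a conductor-like polarizable continuum model of toluene; that makes a shift of +1.1 kcal/mol. Looking at all 345 counted steps of this class, the median of the shifts is +1.0 kcal/mol, and +0.5 kcal/mol to +1.2 kcal/mol is the span of eight in ten; this step is one of the counted; it lies within that span. If a further step of this class is in question, the barrier in the conductor-like model of toluene is estimated as the one in the gas phase plus 1.0 kcal/mol; that estimate has a margin of 0.5 kcal/mol (so far does the span reach from its median); the margin is on the shift alone, not on how true the continuum model is. Worked through for this step, 13.3 kcal/mol plus 1.0 kcal/mol equals 14.3 kcal/mol; the barrier computed in the conductor-like model of toluene is 14.4 kcal/mol; the gap, 0.1 kcal/mol, lies inside the margin; the barrier in the gas phase, left as it is, lies 1.1 kcal/mol from the value computed in the conductor-like model of toluene.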